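One bond has to be made in `C[Si](C)(C)/[C:11]([CH3:9])=[CH:1]/[CH:5]=[CH:7]\[CH:3]=[CH:6]\Cl>>C[Si](C)(C)[C:11](=[CH2:9])/[CH:1]=[CH:5]\[CH:7]=[CH:3]/[CH2:6]Cl`: H9-C6 forms. One bond has to be broken: H9-C9 breaks. As drawn, from left to right, this step is a [1,7]-sigmatropic hydrogen shift. The reactant is a neutral open chain of seven carbons, C9, C11, C1, C5, C7, C3 and C6 in that sequence, with three conjugated double bonds: C11-C1, C5-C7 and C3-C6. C9 is a methyl carbon on C11, and H9 is one of its three hydrogens. C11 bears, beside C9 and C1, a trimethylsilyl group, and the carbon-silicon bond stands unchanged through the step. C1, C5, C7 and C3 each carry one hydrogen and no substituent. C6, the other end of the chain, carries one hydrogen and a chlorine atom, and that carbon-chlorine bond stands unchanged too. As drawn, C9 and C5 are cis across C11-C1, C1 and C3 are cis across C5-C7, and C7 and the chlorine are trans across C3-C6. H9 passes from one end of the chain to the other, from C9 to C6. The six carbon-carbon bonds between those two ends all change their order. C9-C11 rises to a double bond. C11-C1 drops to a single bond. C1-C5 rises to a double bond, and C5-C7 drops to a single bond. C7-C3 rises to a double bond, and C3-C6 drops to a single bond. In the product C9 is a terminal methylene carbon on C11, the new double bonds C1-C5 and C7-C3 are both drawn cis, and C6 is a saturated carbon bearing two hydrogens, the former H9 among them, and the chlorine. Both barriers are electronic energies in the gas phase, counted from the reactant at its lowest located minimum, on geometries from B3LYP-D3(BJ)/def2-SVP. The barrier of this step: 27.8 kcal/mol at B3LYP/def2-SVP; 24.1 kcal/mol at B3LYP-D3(BJ)/def2-SVP; the move, -3.7 kcal/mol. The class's own record, 151 steps computed alike: a median move of -2.3 kcal/mol, eight of ten from -5.0 kcal/mol to -0.9 kcal/mol: this step lies inside that span. Add the class's median to a barrier at B3LYP/def2-SVP: in eight of ten or more of these steps the sum lay within 2.7 kcal/mol of the barrier at B3LYP-D3(BJ)/def2-SVP; on a next step of the class allow for as much. Tried on this step: 25.5 kcal/mol expected, 24.1 kcal/mol found at B3LYP-D3(BJ)/def2-SVP: off by 1.4 kcal/mol, inside the allowance.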